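The bonds to be made and broken are read from the labels of `C[C:9](=[O:7])[C@H:3](c1ccoc1)[SiH:2](C)C>>C/[C:9]([O:7][SiH:2](C)C)=[CH:3]/c1ccoc1`: Si2-O7 is to be made and Si2-C3 is to be broken. The step drawn here, read from left to right, is a 1,3-shift of a silyl group from carbon to oxygen. The molecule on the left is a ketone: C9 carries a methyl group, a double bond to O7 and a single bond to C3. C3 is a stereocentre as drawn, and its four partners are C9, Si2, one hydrogen and a furan ring, joined through a ring carbon that is not adjacent to the ring oxygen. Si2 bears two methyl groups and one hydrogen besides its bond to C3. The molecule on the right is a silyl enol ether, in which O7 bridges C9 and Si2. C9-O7 drops to a single bond, and C3-C9 rises to a double bond. C3 is now an alkene carbon, with the furan ring and one hydrogen as its other two partners. The alkene is drawn with a defined geometry: the methyl group on C9 and the furan ring on C3 stand trans across C3-C9, and the silyl-bearing oxygen stands on the same side as the furan ring. The energies are electronic, in the gas phase; a reaction energy is the difference between the reactant and the product, each at its lowest located minimum; both levels are run on one set of geometries, from B3LYP-D3(BJ)/def2-SVP. From B3LYP-D3(BJ)/def2-SVP to B3LYP-D3(BJ)/def2-TZVP this step's reaction energy goes from -11.3 kcal/mol to -14.1 kcal/mol: a shift of -2.8 kcal/mol. For this class (203 counted steps), the median shift is -2.5 kcal/mol and eight of ten fall between -3.3 kcal/mol and -1.8 kcal/mol; among those counted, this step lies inside that span. With a further step of this class in hand, the reaction energy at B3LYP-D3(BJ)/def2-TZVP is estimated as the one at B3LYP-D3(BJ)/def2-SVP less 2.5 kcal/mol; the margin is 0.8 kcal/mol (how far the span above reaches from its median); it is the shift's spread that the margin measures: how near either level comes to the true value is another matter. On this step: -11.3 kcal/mol less 2.5 kcal/mol gives -13.8 kcal/mol; at B3LYP-D3(BJ)/def2-TZVP the calculation gives -14.1 kcal/mol; 0.3 kcal/mol apart, inside the margin.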